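How close can somebody come to the barrier and the transition state of this step with only the structures to look at?

Let us begin with what the forecaster could see, and what not. The forecaster could see the structures, the bonds that change, the level, the medium and what was asked, but it could see no number of the calculation. Here is the step as drawn: `C[C:6](CC#N)([CH3:5])[N+:4](C)(C)[O-:1]>>C[C:6](CC#N)=[CH2:5].C[N:4](C)[OH:1]`. Read the left side slowly. C6 carries a methyl group, a cyanomethyl group, the methyl carbon C5 and the nitrogen N4. N4 bears two methyl groups and the oxygen O1, with a formal positive charge on N4 and a formal negative charge on O1. Now read the right side. The former H5 sits on O1, N4 and C6 have parted, and C5 and C6 share a double bond. So two bonds break, H5-C5 and C6-N4, and one forms, H5-O1, while C5-C6 rises to a double bond.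

As drawn, from left to right, this step is a Cope elimination.

The forecaster pictured O1 pulling H5 off C5 in a cyclic arrangement with C6 and N4. It reasoned that the heavily substituted carbon C6 would weaken C6-N4 and would ease the barrier. The forecaster judged that the cyano group would matter only slightly. It reasoned that a hydrogen taken from a methyl would be the least activated kind and would work against that gain. The forecaster concluded that the balance of these effects would fix the barrier. For the geometry, the forecaster expected H5-O1 to be largely formed at the saddle point. It reasoned that the tertiary carbon would carry the stretching of C6-N4 somewhat beyond the usual amount. The forecaster concluded that a proton transfer near midway and a moderately stretched C6-N4 would make the transition state central.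

Let us turn to the calculation: here the level is ωB97M-V/def2-TZVP//B3LYP-D3(BJ)/def2-SVP in the gas phase, energies are told in electronic energy and a barrier is measured from the minimum at the reactant end of the path, save where something else is named.

Take the bond at the nitrogen. The path opens with a C6-N4 distance of 1.60 Å at the reactant end of the path, and the saddle point shows a C6-N4 distance of 2.20 Å at the transition state. The forecast of 2.08 Å for C6-N4 was 0.12 Å too short, which counts as a hit.

Now the hydrogen, with its two partners. On the carbon side, the path opens with an H5-C5 distance of 1.10 Å at the reactant end of the path, and the saddle point shows an H5-C5 distance of 1.29 Å at the transition state. On the oxygen side, the path ends with an H5-O1 distance of 0.97 Å at the product end of the path, and the saddle point holds an H5-O1 distance of 1.31 Å at the transition state. The forecast of 1.28 Å for H5-O1 was 0.03 Å too short, which counts as a hit.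

Distances are one way to follow the bonds, and there is a second way. For how far each bond has come, the bond orders are of Wiberg's kind, in the IAO basis and the charges are IAO charges, at B3LYP-D3(BJ)/def2-SVP. The oxygen starts with a charge of -0.70 e on O1 at the reactant end of the path, and the saddle point shows a charge of -0.49 e on O1 at the transition state. The nitrogen starts with a charge of 0.27 e on N4 at the reactant end of the path, and the saddle point shows a charge of 0.10 e on N4 at the transition state.

Look next at the saddle point itself, which has H5-C5 with a bond order of 0.52 and H5-O1 with a bond order of 0.37. At the transition state, H5-C5 and H5-O1 are about equally far along, and along the path H5-C5 and H5-O1 change together. The bond order of C6-N4 at the transition state, 0.35, is smaller than that of H5-C5, 0.52. Between the two carbons stands C5-C6 with a bond order of 1.31 at the transition state. H5-O1 has covered 43% of the way to its product bond order, and H5-C5 has covered 45% of the way to its product bond order. By this measure, H5-O1 is less far along than the largely formed bond that the forecaster expected. C6-N4 has covered 58% of the way to its product bond order. The three forming and breaking bonds have made 49% of their change in bond order on average. The blind forecast that the transition state would be central holds: this is a central transition state.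

That leaves the energy. The path has a single stage. The step as a whole comes with a -3.2 kcal/mol reaction energy at ωB97M-V/def2-TZVP//B3LYP-D3(BJ)/def2-SVP in the gas phase, in electronic energy, between the minima at the two ends of the path.

And how high is the climb? On the geometries optimised at B3LYP-D3(BJ)/def2-SVP, the saddle point's and those of the minima on both sides, the barrier in electronic energy above the minimum at the reactant end of the path in the gas phase comes to 14.4 kcal/mol at B3LYP-D3(BJ)/def2-SVP, 24.3 kcal/mol at M06-2X/6-311+G(d,p), 18.8 kcal/mol at PBE0-D3(BJ)/def2-TZVP, 22.2 kcal/mol at ωB97X-D/6-311+G(d,p) and 24.1 kcal/mol at ωB97M-V/def2-TZVP. The blind forecast of 26.0 kcal/mol for the barrier in electronic energy above the minimum at the reactant end of the path at ωB97M-V/def2-TZVP//B3LYP-D3(BJ)/def2-SVP in the gas phase was 1.9 kcal/mol too high, which counts as a hit.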